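`Br[c:3]1[cH:5][cH:2]o[cH:4]1.C1CC1[CH:9]=[O:1]`

The two reactions differ in one group, the one on C3 of the furan ring: the bromo member starts from `Brc1ccoc1` and the methoxy member from `COc1ccoc1`, and each meets the aldehyde `O=CC1CC1`. For the bromo member, the labelled reaction is `Br[c:3]1[cH:5][cH:2]o[cH:4]1.C1CC1[CH:9]=[O:1]>>Br[C:3]1=[CH:5][C@H:2]2O[C@@H:4]1[C@H:9](C1CC1)[O:1]2`. Two bonds form, C4-C9 and C2-O1. C3-C5 rises to a double bond, while C4-C3, C5-C2 and C9-O1 each drop to a single bond. The furan oxygen stays bonded to C2 and C4 and ends as a bridge between them. C3 takes part in neither new bond. It carries the varied group and stands next to C4, one end of C4-C9, whereas C5 lies between C3 and C2, one end of C2-O1.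

Three questions are open. How high is the barrier with each group? How far has each new bond come at the transition state? Where does the step end?

For the energies that answer them, barriers are counted from the separated molecules; unless something else is named they are given in electronic energy, in the gas phase, at ωB97M-V/def2-TZVP//B3LYP-D3(BJ)/def2-SVP. From the methoxy member to the bromo member the barrier in electronic energy above the separated molecules at ωB97M-V/def2-TZVP//B3LYP-D3(BJ)/def2-SVP in the gas phase goes up by 3.8 kcal/mol, from 22.7 kcal/mol to 26.5 kcal/mol.

At each transition state the reacting atoms form a ring of six atoms, exo in both members. For what follows, the charges are IAO charges and the bond orders are of Wiberg's kind, in the IAO basis, at B3LYP-D3(BJ)/def2-SVP. On the position along the path, the transition state is central in both members.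

The bond that ends on the neighbour of C3 comes up next, along with its partner at C2. Which of the two has come further in each member? C4-C9 is further along than C2-O1 at the transition state of the methoxy member, and at the transition state of the bromo member, C2-O1 is less advanced than C4-C9. Set side by side, the two members are about the same in the share of its change in bond order that C4-C9 has made, the share of its change in bond order that C2-O1 has made, the charge on C4, the charge on C2 and the charge on C9, all at the transition state.

The aldehyde oxygen remains to be compared. The charge on O1 at the transition state of the methoxy member, -0.52 e, is more negative than that at the transition state of the bromo member, -0.49 e.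

Then there is the end of the step, with the bridged product on one side and the separate molecules on the other. The reaction energy in electronic energy between the separate, relaxed molecules of the two sides at ωB97M-V/def2-TZVP//B3LYP-D3(BJ)/def2-SVP in the gas phase for the methoxy member, -1.5 kcal/mol, is lower than that for the bromo member, 2.3 kcal/mol.

A second pair of barriers closes the comparison: the barrier in electronic energy above the separated molecules at B3LYP-D3(BJ)/def2-SVP in the gas phase for the bromo member, 25.6 kcal/mol, is higher than that for the methoxy member, 22.0 kcal/mol.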